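Do two hydrogens that change molecule in one drawn step travel as a pair? We put the step on the board: `CCC[C:8]1=[CH:7][CH:3]=[C:10](C)[CH2:4][CH2:12]1.[CH:5]#[CH:1]>>CCC[c:8]1[cH:7][cH:3][c:10](C)[cH:4][cH:12]1.[CH2:5]=[CH2:1]`. The step drawn here, read from left to right, is a transfer of two hydrogens from a cyclohexadiene to an alkyne, drawn as one step. Partner A is `CCC[C:8]1=[CH:7][CH:3]=[C:10](C)[CH2:4][CH2:12]1`, which bears H12, C3, C4, H4, C7, C8, C10 and C12, and partner B is `[CH:5]#[CH:1]`, which bears C1 and C5.

We start with the ring of partner A. It has six carbons and is drawn with two double bonds, C8-C7 and C3-C10, joined through C7-C3. The propyl group stands on C8 and the methyl group on C10. C4 and C12 are the two methylene carbons of the ring. They are bonded to each other, C4 is also bonded to C10, and C12 is also bonded to C8. Each reacting ring carbon therefore has a neighbour that carries an alkyl group. The hydrogens in play are H4 on C4 and H12 on C12. Partner B is bare by comparison: C5 and C1, a triple bond between them, and one hydrogen on each.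

Now the bookkeeping. Two bonds break, H4-C4 and C12-H12. Two bonds form, H4-C5 and H12-C1. Around them the drawing rearranges: C4-C12 gains double-bond character, the ring on the right is a benzene ring with the same two groups, and C5-C1 drops to a double bond.

That leaves us with several open questions. Are the two hydrogens at equal stages of their crossing? Where between the two sides does the saddle point lie? Which partner gives electrons? How high is the climb, and where does the step end?

On the ring, H4 and H12 begin with H4-C4 at 1.10 Å at the reactant end of the path and C12-H12 at 1.11 Å. The optimised saddle point has lengths of 1.52 Å for H4-C5 and 1.51 Å for H12-C1 and 1.25 Å for H4-C4 and 1.26 Å for C12-H12 at the transition state. The new bonds arrive at H4-C5 at 1.09 Å at the product end of the path and H12-C1 at 1.09 Å.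

By bond order is meant the Wiberg bond order in the IAO basis, by charge the IAO charge, at B3LYP-D3(BJ)/def2-SVP. For the incoming pair, the bond order of H4-C5 at the transition state, 0.32, and that of H12-C1, 0.32, are about the same. For the outgoing pair, the bond order of H4-C4 at the transition state, 0.61, and that of C12-H12, 0.61, are about the same. Along the path H4-C4 and C12-H12 change together, and along the path H12-C1 and H4-C5 change together. H4-C5, H12-C1, H4-C4 and C12-H12 are about equally far along at the transition state, and the step carries a synchronicity of 0.98 at the transition state. The four forming and breaking bonds have made 34% of their change in bond order on average at the transition state. This is an early transition state. The path has a single stage.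

Now the electrons. The gap from the HOMO of partner A to the LUMO of partner B at B3LYP-D3(BJ)/def2-SVP, 6.4 eV, is smaller than the gap from the HOMO of partner B to the LUMO of partner A at B3LYP-D3(BJ)/def2-SVP, 7.4 eV. On the ring, C4 carries -0.24 e on C4 at the reactant end of the path and -0.20 e on C4 at the transition state. On the other molecule, C5 carries -0.20 e on C5 at the reactant end of the path and -0.24 e on C5 at the transition state.

That brings us to the climb. Here the level is ωB97M-V/def2-TZVP//B3LYP-D3(BJ)/def2-SVP in the gas phase, energies are told in electronic energy and a barrier is measured from the separated molecules, save where something else is named. The calculation gives a 33.7 kcal/mol barrier at ωB97M-V/def2-TZVP//B3LYP-D3(BJ)/def2-SVP in the gas phase, in electronic energy, above the separated molecules. The step ends with a reaction energy of -47.8 kcal/mol at ωB97M-V/def2-TZVP//B3LYP-D3(BJ)/def2-SVP in the gas phase, in electronic energy, between the separate, relaxed molecules of the two sides.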